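Take the reaction as drawn, and look at which groups sit on the reacting carbons: `C[O:4][C@:6](C)(O)[C:2](C)(O)[OH:8]>>C[O:4][C@@:2](C)(O)[C:6](C)(O)[OH:8]`. In this step two carbon-oxygen bonds form and two carbon-oxygen bonds break; the steps of its class, steps that start from one molecule, taken from two public data sets and computed anew, all share this pattern of bonds between the same elements. In the steps of one class the same bonds change and the same ones share an atom; the members have at most 9 non-hydrogen atoms.

What do you see in the reactant? You see a chain of four carbons with a methyl group at each end, and the two reacting carbons, C2 and C6, are bonded to each other in the middle. C6 carries a methyl group, a hydroxyl group and the methoxy group, whose oxygen is O4. C2 carries a methyl group and two hydroxyl groups, and one of those two has the oxygen O8. As drawn, C6 is the one marked stereocentre. Which bonds change? C6-O4 breaks and C2-O8 breaks, while C2-O4 forms and C6-O8 forms. What is new in the product? C2 now bears the methoxy group beside its methyl group and its remaining hydroxyl group, and it is the marked stereocentre; C6 now bears O8 as its second hydroxyl group. What shape do the reacting atoms take at the saddle point? They form a ring of four atoms.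

In this class one molecule passes through the saddle point; its barriers here are measured from the minimum at the reactant end of the path, at B3LYP-D3(BJ)/def2-SVP, gas phase, on that level's own geometries and harmonic frequencies. Zero-point energy is what a molecule's vibrations keep at absolute zero; a barrier takes in its change from starting point to saddle point. The electronic barrier of this step, 78.1 kcal/mol, becomes 74.1 kcal/mol with zero-point energy: the correction amounts to -4.0 kcal/mol. 127 steps of the class are counted: their median correction is -3.4 kcal/mol, and four of five run from -4.2 kcal/mol to -2.8 kcal/mol; this step's correction lies inside that range. The rule to carry over: electronic barrier less 3.4 kcal/mol gives the barrier with zero-point energy, within 0.8 kcal/mol for at least four in five counted steps. For this step the median correction gives 74.7 kcal/mol, the computed barrier 74.1 kcal/mol: a gap of 0.6 kcal/mol, inside the margin.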